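Take the reaction `CO/[CH:2]=[CH:4]/C.C[C:5](=[O:6])[O:10][OH:8]>>CO[C@H:2]1[C@H:4](C)[O:8]1.C[C:5]([OH:6])=[O:10]` and name the bonds that have to be made and broken between its named atoms. The step drawn here, read from left to right, is an epoxidation of an alkene by a peracid (the Prilezhaev reaction). Three bonds form and two break, so let us find them in the structures. What do you have on the left? The alkene `C/[CH:4]=[CH:2]/OC` has its double bond between C2 and C4. Each of these carbons bears one hydrogen; C2 also bears a methoxy group, and C4 bears a methyl group. The peracid `C[C:5](=[O:6])[O:10][OH:8]` has a methyl group on C5, and O6 is its carbonyl oxygen. C5 is joined to O10, O10 to O8, and O8 to H8. Which bonds are lost? O8-O10 breaks, and O8-H8 breaks. Where does O8 go? C4-O8 forms and C2-O8 forms, and both new bonds belong to the same oxygen. And H8? It has a new partner in the same molecule: H8-O6 forms. Three more bonds change their order as drawn. C4-C2 drops to a single bond. C5-O6 drops to a single bond, and O10-C5 rises to a double bond. What is new on the right, then? The epoxide `CO[C@@H:2]1[O:8][C@H:4]1C` has a three-membered ring of C2, C4 and O8, with the methoxy group on C2 and the methyl group on C4. The carboxylic acid `C[C:5](=[O:10])[OH:6]` has O6 as its hydroxyl oxygen, and O10 as its carbonyl oxygen. Barriers from the separated molecules, in electronic energy, in the gas phase, on geometries optimised at B3LYP-D3(BJ)/def2-SVP. 11.4 kcal/mol at B3LYP/def2-SVP, 6.9 kcal/mol at B3LYP-D3(BJ)/def2-SVP: this step's barrier moves by -4.5 kcal/mol between the two. Among the 149 steps of its class computed alike the median move is -4.3 kcal/mol; between -5.4 kcal/mol and -3.5 kcal/mol lie eight of ten: this step lies inside that span. Add the class's median to a barrier at B3LYP/def2-SVP: in eight of ten or more of these steps the sum lay within 1.1 kcal/mol of the barrier at B3LYP-D3(BJ)/def2-SVP; on a next step of the class allow for as much. For this step the sum is 7.1 kcal/mol and the barrier at B3LYP-D3(BJ)/def2-SVP 6.9 kcal/mol: 0.2 kcal/mol apart, within the allowance.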